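I start with the ring of atoms in which the bonds change, and I write the step down before anything else: `C[C:7](C)(/[CH:3]=[CH:8]/Br)[O:2][C:4]#[N:9]>>C[C:7](C)=[CH:3][C@H:8](Br)[N:9]=[C:4]=[O:2]`. At the saddle point the reacting atoms form a ring of six atoms: C7, O2, C4, N9, C8 and C3. I walk round it. N9-C8 forms. O2-C7 breaks. C3-C8 drops to a single bond. C7-C3 rises to a double bond. C4-O2 rises to a double bond. N9-C4 is drawn triple on the left and double on the right. The bromine stays on C8, and the two methyl groups stay on C7.

The step drawn here, read from left to right, is a [3,3]-sigmatropic rearrangement of an allylic cyanate or thiocyanate to an isocyanate or isothiocyanate.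

Now I settle the geometry. The saddle point and the minima on both sides were optimised at B3LYP-D3(BJ)/def2-SVP in the gas phase. Every other level here is a single point on those geometries. My questions are plain. How high is this saddle point above the reactant? What does each change of level do to that figure? What does the reaction energy come to at each level?

Energies are given in electronic energy at B3LYP-D3(BJ)/def2-SVP in the gas phase and a barrier is counted from the reactant at its lowest located minimum, unless something else is named.

I take the shifts before the barriers. I begin with B3LYP/6-31G(d). Going from B3LYP-D3(BJ)/def2-SVP to B3LYP/6-31G(d)//B3LYP-D3(BJ)/def2-SVP, in electronic energy in the gas phase, raises the barrier, counted from the reactant at its lowest located minimum, by 1.9 kcal/mol. Next I strip the dispersion term off the geometry's own level, which leaves B3LYP/def2-SVP. At B3LYP-D3(BJ)/def2-SVP, in electronic energy, the D3(BJ) dispersion term lowers the barrier, counted from the reactant at its lowest located minimum, by 2.6 kcal/mol. Then I change both the functional and the basis set, to ωB97X-D/def2-TZVP. Going from B3LYP-D3(BJ)/def2-SVP to ωB97X-D/def2-TZVP//B3LYP-D3(BJ)/def2-SVP, in electronic energy in the gas phase, raises the barrier, counted from the reactant at its lowest located minimum, by 5.3 kcal/mol.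

Now the barriers themselves, in the same order, with the geometry's own level as my starting point. The calculation starts me at a barrier of 11.8 kcal/mol at B3LYP-D3(BJ)/def2-SVP in the gas phase, in electronic energy, above the reactant at its lowest located minimum. For the next level I write down a barrier of 13.7 kcal/mol at B3LYP/6-31G(d)//B3LYP-D3(BJ)/def2-SVP in the gas phase, in electronic energy, above the reactant at its lowest located minimum. Beside it I set a barrier of 14.4 kcal/mol at B3LYP/def2-SVP//B3LYP-D3(BJ)/def2-SVP in the gas phase, in electronic energy, above the reactant at its lowest located minimum. The last barrier I note is a barrier of 17.1 kcal/mol at ωB97X-D/def2-TZVP//B3LYP-D3(BJ)/def2-SVP in the gas phase, in electronic energy, above the reactant at its lowest located minimum.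

Now the other end of the path. The product carries the isocyanate group, with C4 bonded to N9 and O2, and its new double bond lies between C7 and C3. I keep the order of levels. The step starts with a -31.2 kcal/mol reaction energy at B3LYP-D3(BJ)/def2-SVP in the gas phase, in electronic energy, between the reactant and the product, each at its lowest located minimum. Next I note a -29.5 kcal/mol reaction energy at B3LYP/6-31G(d)//B3LYP-D3(BJ)/def2-SVP in the gas phase, in electronic energy, between the reactant and the product, each at its lowest located minimum. Then comes a -31.4 kcal/mol reaction energy at B3LYP/def2-SVP//B3LYP-D3(BJ)/def2-SVP in the gas phase, in electronic energy, between the reactant and the product, each at its lowest located minimum. I close with a -28.0 kcal/mol reaction energy at ωB97X-D/def2-TZVP//B3LYP-D3(BJ)/def2-SVP in the gas phase, in electronic energy, between the reactant and the product, each at its lowest located minimum.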